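At the reactant end of the path stands `[H]/[N:5]=[C:6](\N)[CH2:3][C:1]#N`, an amidine whose central carbon C6 carries three neighbours: the imine nitrogen N5 with its hydrogen, an amino group, and the methylene carbon C3. C3 in turn holds the cyano group through its carbon C1. The product, `N#[C:1][NH:5][C:6](N)=[CH2:3]`, has the same cyano group attached to N5. The whole change reads `[H]/[N:5]=[C:6](\N)[CH2:3][C:1]#N>>N#[C:1][NH:5][C:6](N)=[CH2:3]`.

The drawn structures fix what has to happen. N5-C1 forms, and C3-C1 breaks, so the cyano carbon passes from the methylene carbon to the nitrogen across C6. Within the skeleton that stays behind, C6-C3 rises to a double bond, and N5-C6 drops to a single bond. The amino group on C6 and the triple bond of the cyano group are drawn alike on both sides. The reacting atoms N5, C6, C3 and C1 form a ring of four atoms at the transition state.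

Three questions are left open by the drawing. Where along the path does the transition state lie? How do the making of the bond to nitrogen and the breaking of the bond to carbon share the path? And how high is the climb?

Two conventions are needed for what comes next. For the energies, what follows is electronic energy at B3LYP-D3(BJ)/def2-SVP in the gas phase wherever nothing else is named, with each barrier counted from the minimum at the reactant end of the path. For the bonding, charges are IAO charges and bond orders are Wiberg bond orders in the IAO basis.

The place to look near the start of the stretch is the cyano carbon, and its distances to the nitrogen it is going to and to the carbon it still belongs to. In the calculation, 3% into the stretch of the path in which the bonds change, the electronic energy at B3LYP-D3(BJ)/def2-SVP in the gas phase stands at 20.5 kcal/mol above the minimum at the reactant end of the path; N5-C1 is 2.10 Å long (bond order 0.11), C3-C1 is 1.50 Å long (1.01).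

As for the overall form of the profile, the path runs in one stage. The two bonds at C1 can each be located by the point at which their change is midway. For the new bond, N5-C1 reaches half of its change at 42% of the stretch of the path in which the bonds change. For the old one, C3-C1 reaches half of its change at 63% of that stretch.

The next thing to look at is the top of the profile, again with C1 and its two partners in view. On its position, the transition state lies at 62% of that stretch, and judged by how far the bond changes have come, the transition state is late. At that point of the computed path, 62% into the stretch of the path in which the bonds change, the electronic energy at B3LYP-D3(BJ)/def2-SVP in the gas phase stands at 60.0 kcal/mol above the minimum at the reactant end of the path; N5-C1 is 1.47 Å long (bond order 0.88), C3-C1 is 1.88 Å long (0.54).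

What remains is the height of the climb itself. The migration of the cyano group through the four-membered ring has a 60.0 kcal/mol barrier in electronic energy above the minimum at the reactant end of the path at B3LYP-D3(BJ)/def2-SVP in the gas phase. A single-point energy on the same geometries yields a 63.8 kcal/mol barrier in electronic energy above the minimum at the reactant end of the path at ωB97M-V/def2-TZVP//B3LYP-D3(BJ)/def2-SVP in the gas phase.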